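`c1c(=O)n(nc(c1/[CH:7]=[CH:2]/C(OC)=O)-c1ccccc1)C.[CH:4]1=[CH:9][CH:3]=[CH:8]C1.c1c(C(F)(F)F)cc(cc1NC(=S)Nc1cc(C(F)(F)F)cc(C(F)(F)F)c1)C(F)(F)F`

C7-C4 and C2-C8 are the bonds I have to make, and the drawn step holds them: `c1c(=O)n(nc(c1/[CH:7]=[CH:2]/C(OC)=O)-c1ccccc1)C.[CH:4]1=[CH:9][CH:3]=[CH:8]C1.c1c(C(F)(F)F)cc(cc1NC(=S)Nc1cc(C(F)(F)F)cc(C(F)(F)F)c1)C(F)(F)F>>c1(nn(c(cc1[C@H:7]1[C@@H:4]2[CH:9]=[CH:3][C@H:8]([C@@H:2]1C(=O)OC)C2)=O)C)-c1ccccc1.FC(c1cc(cc(C(F)(F)F)c1)NC(Nc1cc(cc(C(F)(F)F)c1)C(F)(F)F)=S)(F)F`

Read left to right, the step is a Diels-Alder reaction of an unsaturated carbonyl compound with a thiourea beside it.

Two bonds form. C7 and C2 belong to the substrate. C4 and C8 belong to the cyclopentadiene. C2-C7 becomes single. C4-C9 falls to a single bond, and so does C3-C8. C9-C3 becomes double. That is my list.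

Now the neighbours. C2 carries the ester group. C7 carries a six-membered ring with two adjacent nitrogens, a ring carbonyl, a methyl group on one nitrogen, and a phenyl group on the ring carbon beside the point of attachment. A methylene group links C4 and C8. The diaryl thiourea carries four trifluoromethyl groups and appears unchanged on both sides of the arrow.

The two alkene carbons bear different groups. So I ask: are the two new bonds equally long at the transition state? Behind the coordinates and energies stands OrbMol v2 (a neural network potential). The potential approximates ωB97M-V/def2-TZVPD. Geometries and energies both include a correction from a small network taught on similar steps at the potential's target DFT level.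

I look at the saddle point. C7-C4 in the transition state, 2.11 Å, is shorter than C2-C8, 2.31 Å. For scale, I set beside them a C7-C4 distance of 1.58 Å at the path's product end and a C2-C8 distance of 1.58 Å in the path's last minimum.

Lengths alone are one measure. I want a second one, and I fix its meaning: bond orders are of Wiberg's kind, taken from GFN2-xTB.

How far have the new bonds come? I read C7-C4 with a bond order of 0.37 at the transition state and C2-C8 with a bond order of 0.26.

What about the alkene of the substrate? Here I find C2-C7 with a bond order of 1.41.

And the carbons of the cyclopentadiene? Here I find C4-C9 with a bond order of 1.42, C9-C3 with a bond order of 1.41 and C3-C8 with a bond order of 1.48.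

Structure is done. I turn to energy. For the energies, the measure is gas-phase electronic energy, from the starting minimum; in that minimum the molecules form a single complex.

How high is the climb? The computation finds an activation barrier of 16.7 kcal/mol. The start is one located arrangement of the partners, in one conformer, which need not be the lowest.

Where does the step finish? I note a reaction energy of -20.9 kcal/mol, between the path's two minima, with the products together as one complex. The drawing leaves out a hydrogen bond from a hydrogen on nitrogen of the diaryl thiourea to a carbonyl oxygen (two bonds from C2), present at all three points. The carbonyl group on the alkene lies under the diene (endo), and the other approach is not told here.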